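Start with what is attached where. In `C1CC1[C:6]#[CH:5]`, the alkyne carbon C6 carries the cyclopropyl group, and its neighbour C5 is the terminal carbon with one hydrogen of its own. The two alkyne carbons thus differ: one has a ring on it, the other has only hydrogen. In `C1CO[BH:1]O1`, B1 is bonded to two ring oxygens and to one hydrogen, H1. The ring in that molecule has five members, and the ring in the alkyne has three.

Drawn as one step, the reaction is `C1CC1[C:6]#[CH:5].C1CO[BH:1]O1>>C1CO[B:1]([C:6](C2CC2)=[CH2:5])O1`. The step drawn here, read from left to right, is a hydroboration of an alkyne by a free monomeric borane, boron and hydrogen adding to one side over four centres.

Two bonds form, C6-B1 and C5-H1, and one breaks, B1-H1. The link C6-C5 is drawn triple on the left and double on the right. In the product, C6 holds B1 and the cyclopropyl group, and C5 holds the former H1 and its own hydrogen. Boron has three bonds on both sides of the arrow: two to oxygen and one to H1 on the left, two to oxygen and one to C6 on the right. No bond inside either ring forms or breaks. The question, then, is what happens to B1, C6, C5 and H1 along the path.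

Throughout, energies are given in electronic energy at B3LYP-D3(BJ)/def2-SVP in the gas phase and a barrier is counted from the complex of the two partners, unless something else is named. By bond order is meant the Wiberg bond order in the IAO basis, by charge the IAO charge. Along the path the bonds change in one stage.

Where on the path does the transition state lie? 54% of the stretch of the path in which the bonds change lies before the transition state. At the top, look at B1, C6, C5 and H1. 54% into the stretch of the path in which the bonds change, the electronic energy at B3LYP-D3(BJ)/def2-SVP in the gas phase stands at 37.7 kcal/mol above the complex of the two partners; C6-B1 is 1.75 Å long (bond order 0.52), C5-H1 is 1.66 Å long (0.18), B1-H1 is 1.27 Å long (0.64).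

What barrier does that make? The calculation puts it at a 37.7 kcal/mol barrier at B3LYP-D3(BJ)/def2-SVP in the gas phase, in electronic energy, above the complex of the two partners. Beside it stands a 38.8 kcal/mol barrier at ωB97M-V/def2-TZVP//B3LYP-D3(BJ)/def2-SVP in the gas phase, in electronic energy, above the complex of the two partners.

How far have the three bonds come at this point? At the transition state the three forming and breaking bonds stand, on average, at 35% of their change in bond order; under 40% counts as early and over 60% as late, so it is early; the per cent of the stretch measures something else, the place on the way.

Of the two new bonds, which has come further? At the transition state, C5-H1 is less advanced than C6-B1.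

Next, look again at H1, with its two neighbours C5 and B1, and at C6-B1. 97% into the stretch of the path in which the bonds change, the electronic energy at B3LYP-D3(BJ)/def2-SVP in the gas phase stands at 4.6 kcal/mol below the complex of the two partners; C6-B1 is 1.50 Å long (bond order 0.91), C5-H1 is 1.11 Å long (0.90), B1-H1 is 2.00 Å long (0.04).

The point at 97% of that stretch is not the path's end: its energy stands 39.3 kcal/mol above the minimum at the product end of the path. The calculation gives the step a -43.9 kcal/mol reaction energy at B3LYP-D3(BJ)/def2-SVP in the gas phase, in electronic energy, between the minima at the two ends of the path.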